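In `C[C:7]#[N+:6][O-:3].[CH2:2]=[O:4]>>C[C:7]1=[N:6][O:3][CH2:2][O:4]1`, a methyl group sits on C7, and C2 carries two hydrogens. As drawn, from left to right, this step is a 1,3-dipolar cycloaddition of a nitrile oxide to a carbonyl group. On the left stand two molecules. The nitrile oxide `C[C:7]#[N+:6][O-:3]` is a chain of C7, N6 and O3, with a triple bond between C7 and N6, a positive charge on N6 and a negative charge on O3. The carbonyl partner `[CH2:2]=[O:4]` is formaldehyde, its C2 double-bonded to O4. On the right stands one molecule, the five-membered ring `C[C:7]1=[N:6][O:3][CH2:2][O:4]1`, with no formal charge on any atom. Two bonds are new: C7-O4 forms between the nitrile carbon and the carbonyl oxygen, and O3-C2 forms between the oxide oxygen and the carbonyl carbon. O4-C2 drops to a single bond. C7-N6, triple on the left, is a double bond on the right. No connection between two atoms is gone outright: every atom of both partners ends up in the one product. Only the level of the energy changes: the geometries are those of B3LYP-D3(BJ)/def2-SVP; electronic energies in the gas phase are used throughout; a reaction energy is the difference between the separate, relaxed molecules of the two sides. This step's reaction energy reads -36.7 kcal/mol at B3LYP-D3(BJ)/def2-SVP and -44.1 kcal/mol at ωB97M-V/def2-TZVP; the shift is -7.4 kcal/mol. Over 73 counted steps of this class, the same change of level shifts the reaction energy by -7.9 kcal/mol in the median, by -9.0 kcal/mol to -6.8 kcal/mol in eight of ten; among those counted, this step lies inside that span. On a further step of the class, its reaction energy at B3LYP-D3(BJ)/def2-SVP less 7.9 kcal/mol stands for the one at ωB97M-V/def2-TZVP, usually to within 1.1 kcal/mol, that span's farthest reach from its median; the margin is on the shift between the two levels alone, not on how accurate either level is. Worked on this step, -36.7 kcal/mol less 7.9 kcal/mol makes -44.6 kcal/mol, where ωB97M-V/def2-TZVP gives -44.1 kcal/mol, a gap of 0.5 kcal/mol, inside the margin.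

How often such an estimate holds was counted on some computed cases of the class; for further cases it may hold less often.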